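Across the step `COCC[N+:9]([B-:8](F)(F)[CH2:6][CH:7]=[CH2:4])=[CH2:2]>>COCC[N:9]([B:8](F)F)[CH2:2][CH2:4][CH:7]=[CH2:6]`, does the bond that forms keep pace with the bond that breaks, or does one wait for the other? The step drawn here, read from left to right, is a transfer of the allyl group from boron to the imine carbon within the adduct of an allylborane with an imine, over a ring of six, giving an aminoborane. In the reactant, B8 carries two fluorines, the allyl group, attached through C6, and a formal negative charge. N9 carries a methoxyethyl group, a formal positive charge and a double bond to the methylene carbon C2. The atoms C2, N9, B8, C6, C7 and C4 make up the ring of six through which the allyl group moves. As drawn, C4-C2 forms and C6-B8 breaks. C4-C7 drops to a single bond, C7-C6 rises to a double bond, and N9-C2 drops to a single bond. The allyl group thus reaches C2 through its other end, C4, and the double bond of the product lies between C7 and C6.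

Bond orders are Wiberg bond orders in the IAO basis and charges are IAO charges, at B3LYP-D3(BJ)/def2-SVP. How long are the two bonds at the saddle point, how far has each come, and where between reactant and product does that structure lie? The optimised saddle point has a single imaginary frequency of 442i cm-1, and its ring of six atoms is a boat. It shows 2.13 Å for C4-C2 and 1.90 Å for C6-B8 at the transition state. The bond to boron starts from C6-B8 measuring 1.63 Å at the reactant end of the path, and the new bond ends at C4-C2 measuring 1.54 Å at the product end of the path. In terms of bonding, the saddle point has a bond order of 0.44 for C4-C2 at the transition state and a bond order of 0.53 for C6-B8. C4-C2 stands at 43% of its change in bond order, and C6-B8 stands at 38% of its change in bond order. On average the two forming and breaking bonds stand at 41% of their change in bond order, and the saddle point is central. Along the path the bonds change in one stage, and along the path C4-C2 and C6-B8 change together.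

Does C2 take up charge on the way to the saddle point? The calculation has C2 with a charge of -0.06 e at the reactant end of the path and C2 with a charge of -0.11 e at the transition state.

How high is the climb, and where does the step end? What follows is electronic energy at ωB97M-V/def2-TZVP on geometries from B3LYP-D3(BJ)/def2-SVP in the gas phase, with each barrier counted from the reactant at its lowest located minimum, wherever nothing else is named. The climb comes to a 16.0 kcal/mol barrier in electronic energy above the reactant at its lowest located minimum at ωB97M-V/def2-TZVP//B3LYP-D3(BJ)/def2-SVP in the gas phase. The step ends with a -25.1 kcal/mol reaction energy in electronic energy between the reactant and the product, each at its lowest located minimum at ωB97M-V/def2-TZVP//B3LYP-D3(BJ)/def2-SVP in the gas phase.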